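Which molecules stand on the two sides of `C[Si](C)(C)[C:6]1=[CH:9][C@@H:8]2[O:5][C:3](=O)[C@H:1]1[CH:4]=[CH:10]2>>C[Si](C)(C)[c:6]1[cH:9][cH:8][cH:10][cH:4][cH:1]1.O=[C:3]=[O:5]`, which bonds are lost, and what margin belongs to a further step of its class?

The step drawn here, read from left to right, is a retro-Diels-Alder loss of carbon dioxide from the bicyclic adduct of a 2-pyrone and an alkyne.

A trimethylsilyl group sits on C6, and C6 is bonded to the bridgehead carbon C1. C1 carries one hydrogen and is also bonded to C3 and C4. The other bridgehead, C8, carries one hydrogen and is bonded to O5, C9 and C10. C3 is a carbonyl carbon bonded to O5, and these two atoms bridge C1 and C8 as a cyclic ester. Two further bridges join these bridgeheads: C6 and C9, linked by a double bond, and C4 and C10, also linked by a double bond. The left side is this one bicyclic molecule. The right side holds two molecules: trimethylsilylbenzene and carbon dioxide, the latter made up of C3, O5 and the carbonyl oxygen. Two bonds break: C1-C3 and C8-O5. O5-C3 rises to a double bond. No bond appears between atoms that were unconnected on the left side. The carbons C1, C6, C9, C8, C10 and C4 make up the benzene ring of the product.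

Only the level of the energy changes: the geometries are those of B3LYP-D3(BJ)/def2-SVP; a reaction energy is the difference between the separate, relaxed molecules of the two sides; the comparison is of electronic energies in the gas phase. This step's reaction energy reads -43.2 kcal/mol at M06-2X/def2-TZVP and -41.0 kcal/mol at ωB97M-V/def2-TZVP; that is a shift of +2.2 kcal/mol. In this class, with 367 steps counted, the median shift is +2.7 kcal/mol and eight of ten fall between +2.4 kcal/mol and +3.2 kcal/mol; this step is among those counted and lies under that span. Given a further step of the class, its reaction energy at M06-2X/def2-TZVP plus 2.7 kcal/mol stands for the one at ωB97M-V/def2-TZVP, allowing 0.5 kcal/mol, as far as that span reaches from the median; what the margin covers is the shift's spread among the counted steps, not the error of either level. Worked on this step, -43.2 kcal/mol plus 2.7 kcal/mol makes -40.5 kcal/mol, where ωB97M-V/def2-TZVP gives -41.0 kcal/mol, 0.5 kcal/mol away, inside the margin; a step beyond the span's end nearer the median can still lie inside the margin, which is the span's longer side.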